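On seeing `[H]/[N:4]=[C:9](/C)[CH2:8]C[C:1](=[CH2:3])C(C)=O`, the forecaster thought of a hydrogen handed round a ring of reacting atoms while a small molecule is expelled. The structures as drawn say what has to happen. H4 leaves N4 and ends on C3. C8 lets go of C9 and is joined to C1. The products are `CC(=O)[C:1]1([CH3:3])C[CH2:8]1` and `CC#N`. C8 and C1 are already linked through one methylene group, so the new bond closes a three-membered ring.

How high would the climb be? The forecaster reasoned that closing so small a ring would be geometrically awkward for C8. It expected the enone to give up its conjugation while the new carbon-carbon bond was made. The forecaster judged that the imine hydrogen would be only weakly acidic and, mistakenly, that the receiving methylene end (in fact the β carbon of the enone, conjugated with the acetyl group) would be unactivated, so that the hydrogen transfer should not be easy either. Against this, the forecaster thought that the release of the nitrile would pull the reaction forward and that the acetyl group on C1 would help the approach of C8. Weighing these, it expected a barrier above that of a plain open-chain reaction of the same type.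

Where would the hydrogen stand at the top of the climb? The forecaster pictured H4 roughly midway between N4 and C3. It expected the bond to nitrogen to be stretched and the bond to carbon to be still long, since the forecaster thought that the heavier carbon framework would reorganise a little more slowly. With the hydrogen shared about evenly and the carbon bonds partly made and partly undone, the forecaster concluded that the transition state should be called central.

Now the calculation, beginning with the geometry. At the saddle point the reacting atoms form a ring of six atoms, and the structure has a single imaginary frequency of 883i cm-1. The hydrogen sets out from N4-H4 measuring 1.03 Å at the reactant end of the path. In the optimised saddle point one finds N4-H4 measuring 1.43 Å at the transition state. On this length, the forecast of 1.30 Å for N4-H4 was 0.13 Å too short, which counts as a hit.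

The other side of the hydrogen comes next. The same structure has C3-H4 measuring 1.25 Å, on the way to C3-H4 measuring 1.10 Å at the product end of the path. The blind forecast of 1.40 Å for C3-H4 at the transition state was 0.15 Å too long, which counts as a hit.

What of the two carbon-carbon bonds? The saddle point shows C8-C1 measuring 2.09 Å and C8-C9 measuring 2.09 Å. As to the motion along the imaginary mode, of the stretching of the four forming and breaking bonds in the imaginary mode, N4-H4 makes up 53%, and of the stretching of the four forming and breaking bonds in the imaginary mode, C3-H4 makes up 39%.

How far has each bond come? A convention is needed here: by bond order is meant the Wiberg bond order in the IAO basis, by charge the IAO charge, at B3LYP-D3(BJ)/def2-SVP. For the hydrogen, N4-H4 has covered 64% of the way to its product bond order at the transition state, and C3-H4 has covered 60% of the way to its product bond order. For the carbon framework, C8-C9 has covered 54% of the way to its product bond order, and C8-C1 has covered 39% of the way to its product bond order. Over the whole set, on average the four forming and breaking bonds stand at 54% of their change in bond order, and the calculation assigns a synchronicity of 0.91 at the transition state. Also, the path has a single stage. Regarding the place of the saddle point along the path, the blind forecast that the transition state would be central holds: the saddle point is central.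

There remains the energy. For what follows, the level is ωB97M-V/def2-TZVP//B3LYP-D3(BJ)/def2-SVP in the gas phase and the energies are given in electronic energy, unless something else is named; a barrier is counted from the minimum at the reactant end of the path. The two ends of the path are separated by a reaction energy in electronic energy between the minima at the two ends of the path at ωB97M-V/def2-TZVP//B3LYP-D3(BJ)/def2-SVP in the gas phase that comes to 2.1 kcal/mol. The climb itself comes out as a 76.7 kcal/mol barrier in electronic energy above the minimum at the reactant end of the path at ωB97M-V/def2-TZVP//B3LYP-D3(BJ)/def2-SVP in the gas phase. For this quantity, the blind forecast of 48.0 kcal/mol for the barrier in electronic energy above the minimum at the reactant end of the path at ωB97M-V/def2-TZVP//B3LYP-D3(BJ)/def2-SVP in the gas phase was 28.7 kcal/mol too low.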